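In the reaction `CC(=O)[CH:5]=[N+:4]=[N-:7].C[C:2](C=O)=[CH2:3]>>CC(=O)[C@@H:5]1[N:4]=[N:7][CH2:3][C@:2]1(C)C=O`, an acetyl group sits directly on C5, the carbon of the diazo unit, and one hydrogen completes that carbon. C5 is joined to N4, the inner nitrogen, which bears the formal positive charge as drawn; N4 is joined to N7, the terminal nitrogen, which bears the formal negative charge. In the other partner, C2 and C3 are the two carbons of the alkene. C2 carries a methyl group and a formyl group, and C3 is a methylene end with two hydrogens. Each partner therefore has a carbonyl group directly on a reacting carbon: the acetyl carbonyl on C5 and the formyl carbonyl on C2.

The product shows what must happen. C5 and C2 are bonded in it, and so are N7 and C3, which closes a ring of five atoms: C5, N4, N7, C3 and C2. C5-N4 drops to a single bond and C2-C3 drops to a single bond. N4 and N7 remain linked by a bond drawn double on both sides, now with no formal charge on either atom. The carbon bearing the acetyl group meets the carbon bearing the methyl and formyl groups, and the terminal nitrogen meets the methylene end. C2 ends with four bonds to carbon, and C5 and C2 are both stereocentres as drawn. At the saddle point of this step the reacting atoms form a ring of five atoms, and C5-C2 and N7-C3 belong to the same step. How high that saddle point stands is a question for the calculation.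

Energies are electronic, at B3LYP-D3(BJ)/def2-SVP; the barrier is counted from the complex of the two partners; each number in a solvent rests on single points at the gas-phase geometries and is set against the gas phase; 0.5 kcal/mol or less counts as about the same. For this step the calculation finds a barrier of 21.1 kcal/mol in the gas phase. The formyl group on C2 and the acetyl group on C5 stand on neighbouring ring atoms in the product. The conductor-like model lowers the barrier by 1.0 kcal/mol in acetonitrile and lowers it by 0.5 kcal/mol in toluene: the second counts as about the same as in the gas phase. N4 keeps its two neighbours, C5 and N7, across the step. SMD lowers the barrier by 2.1 kcal/mol in acetonitrile and lowers it by 1.4 kcal/mol in toluene. C3 ends as a ring methylene between N7 and C2. Between the conductor-like model and SMD the barrier differs most for acetonitrile: by 1.1 kcal/mol, SMD's being the lower. The charges are IAO charges. The labelled atoms are C5, N4 and N7 of the diazo unit and C2 and C3 of the alkene as drawn; at them C5-C2 and N7-C3 form, C5-N4 and C2-C3 drop to single bonds, and N4-N7 is drawn double on both sides. The labelled atoms bear 0.27 e less charge, whatever its sign, at the transition state than at the reactant end of the path. Take 100 steps computed alike whose labelled atoms bear over 0.10 e less charge, signs aside, at the transition state: acetonitrile in the conductor-like model lowers the barrier in 31 of them, leaves it about the same in 36 and raises it in 33; this step is among the 31 with the lower barrier; in SMD acetonitrile lowers this step's barrier.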